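Question: how do the endo and exo paths compare for the fragmentation `O=[S@:5]1[CH2:6][C:2](C2CCC2)=[CH:9][CH2:1][O:3]1>>O=[S:5]=[O:3].C1CC([C:2](=[CH2:6])[CH:9]=[CH2:1])C1`?

The reactant, `O=[S@:5]1[CH2:6][C:2](C2CCC2)=[CH:9][CH2:1][O:3]1`, is a six-membered ring made of one sulfur, one oxygen and four carbons. S5 bears an exocyclic oxygen and is bonded to the ring oxygen O3 and to the methylene carbon C6. Next to C6 stands C2, which carries the cyclobutyl group and a double bond to C9. C9 is joined to the methylene carbon C1, and C1 closes the ring at O3. The only group other than hydrogen on the carbons of the ring is therefore the cyclobutyl group on C2, which stands next to C6 and C9.

Reading across the arrow, C6-S5 breaks and C1-O3 breaks. C6-C2 rises to a double bond, C9-C1 rises to a double bond, and C2-C9 drops to a single bond, which leaves a diene with the cyclobutyl group on C2. O3-S5 rises to a double bond in the departing sulfur dioxide. The fork lies in no bond: both paths break the same ones, and the reacting atoms form a ring of six atoms at the transition state of each. The paths go by their names, endo and exo.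

From these structures the forecaster reasoned that the two saddle points would also govern the reverse addition of sulfur dioxide to the diene. The forecaster pictured the exocyclic oxygen on S5 over the forming diene in the endo shape and the sulfur lone pair there in the exo shape. It argued that this electron-rich oxygen would interact with the diene and stabilise the endo saddle point. It reasoned that the lone pair would gain nothing comparable. The forecaster thought that the cyclobutyl group would be too remote from sulfur to separate the two paths. The forecaster assumed that the ring of the reactant would pass into the endo saddle point with less distortion. The forecaster expected that the endo path would have the lower barrier, and it guessed a size for the gap.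

The level is ωB97M-V/def2-TZVP//B3LYP-D3(BJ)/def2-SVP in the gas phase and the energies are given in electronic energy, unless something else is named; a barrier is counted from the reactant at its lowest located minimum. On the order of the two barriers, the blind forecast that the endo path would have the lower barrier holds: the barrier in electronic energy above the reactant at its lowest located minimum at ωB97M-V/def2-TZVP//B3LYP-D3(BJ)/def2-SVP in the gas phase on the exo path, 26.2 kcal/mol, is higher than that on the endo path, 23.1 kcal/mol. The blind forecast of 2.0 kcal/mol for the gap by which the endo path would lie below the other, both barriers taken in electronic energy above the reactant at its lowest located minimum at ωB97M-V/def2-TZVP//B3LYP-D3(BJ)/def2-SVP in the gas phase, came out 1.1 kcal/mol too small, which counts as a hit.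

The endo path is favoured over the exo path, of the paths computed, and the barrier in electronic energy above the reactant at its lowest located minimum at ωB97M-V/def2-TZVP//B3LYP-D3(BJ)/def2-SVP in the gas phase of the endo path lies 3.1 kcal/mol below that of the exo path. Taken at the level of the geometries, the barrier in electronic energy above the reactant at its lowest located minimum at B3LYP-D3(BJ)/def2-SVP in the gas phase on the exo path, 21.9 kcal/mol, is higher than that on the endo path, 19.6 kcal/mol.

Both paths end in the same two molecules, sulfur dioxide `O=S=O` and the diene `C=CC(=C)C1CCC1`. For that end point of the two paths, the reaction energy in electronic energy between the separate, relaxed molecules of the two sides at ωB97M-V/def2-TZVP//B3LYP-D3(BJ)/def2-SVP in the gas phase on the exo path, 10.3 kcal/mol, and that on the endo path, 10.4 kcal/mol, are about the same.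

Now the transition states themselves. The bond orders are of Wiberg's kind, in the IAO basis and the charges are IAO charges, at B3LYP-D3(BJ)/def2-SVP. The transition state is central in both paths. The two paths are about the same in the C1-O3 distance, the charge on C6 and the charge on C1, all at the transition state. What remains to compare begins on the atoms that leave as sulfur dioxide: the charge on S5 at the endo transition state, 1.28 e, is more positive than that at the exo transition state, 1.25 e. At the neighbouring ring oxygen the calculation has a charge of -0.70 e on O3 at the endo transition state and a charge of -0.68 e on O3 at the exo transition state.

Then come the two breaking bonds. The endo saddle point has C6-S5 at 2.20 Å and C1-O3 at 2.00 Å at the endo transition state, and the exo saddle point has C6-S5 at 2.28 Å and C1-O3 at 1.98 Å at the exo transition state.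

Does the C6-S5 distance at the transition state go along with the barrier?

In this pair the lower barrier in electronic energy above the reactant at its lowest located minimum at ωB97M-V/def2-TZVP//B3LYP-D3(BJ)/def2-SVP in the gas phase goes with the shorter C6-S5 distance at the transition state.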